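`COC(=O)O[C:7](=[CH2:9])[CH2:5][O:4][C:6]#[N:3]>>COC(=O)O[C:7]([CH2:9][N:3]=[C:6]=[O:4])=[CH2:5]`

`c1ccc(O[C:7](=[CH2:9])[CH2:5][O:4][C:6]#[N:3])cc1>>c1ccc(O[C:7]([CH2:9][N:3]=[C:6]=[O:4])=[CH2:5])cc1`

Read from left to right, both reactions drawn here are of one class: each is a [3,3]-sigmatropic rearrangement of an allylic cyanate or thiocyanate to an isocyanate or isothiocyanate.

The single change between the two structures is the group on C7: a methoxycarbonyloxy group in the methoxycarbonyloxy member, a phenoxy group in the phenoxy member. Each group is tied to C7 through an oxygen. Past that oxygen, the methoxycarbonyloxy group has a carbonyl carbon carrying a methoxy group, and the phenoxy group has a benzene ring. Everything else is shared, so one description covers both. Each reactant has a three-carbon allyl unit: C9 is the terminal methylene, double-bonded to C7, and C5 is the methylene on the other side of C7. C5 carries the cyanate: O4 sits on C5, C6 on O4, and N3 is triple-bonded to C6. The chain from N3 round to C9 runs through six atoms. In both reactions N3-C9 forms and O4-C5 breaks. C5-C7 rises to a double bond, C7-C9 drops to a single bond, C6-O4 rises to a double bond, and N3-C6 goes from triple to double. C7 itself neither forms nor breaks a bond, and it sits next to both C5 and C9, so the changed group is on the atom between the two carbons that lose and gain a bond. Each product is an isocyanate on C9, with C5 as the terminal methylene of the alkene and the group still on C7.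

Either member's barrier starts from the reactant at its lowest located minimum; each structure is the one optimised at B3LYP-D3(BJ)/def2-SVP, whatever the level of its energy; every barrier below is an electronic energy in the gas phase; at 1.0 kcal/mol or less a gap counts as too close to call.

At B3LYP-D3(BJ)/def2-SVP the barrier is 18.9 kcal/mol for the methoxycarbonyloxy member and 18.3 kcal/mol for the phenoxy member: 0.6 kcal/mol apart, and so too close to call.

At ωB97M-V/def2-TZVP one finds a barrier of 22.0 kcal/mol for the methoxycarbonyloxy member and of 23.4 kcal/mol for the phenoxy member; between the two lies a gap of 1.4 kcal/mol, the methoxycarbonyloxy member being the lower.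

Between B3LYP-D3(BJ)/def2-SVP and ωB97M-V/def2-TZVP the two barriers move by +3.1 kcal/mol (the methoxycarbonyloxy member) and +5.1 kcal/mol (the phenoxy member); with its sign, as the phenoxy member's barrier less the methoxycarbonyloxy member's, the gap reads -0.6 kcal/mol and then +1.4 kcal/mol: a move of 2.0 kcal/mol.

Across 206 counted pairs of 148 reactions in this class, a single barrier moves by a median of 5.0 kcal/mol, the gap of a pair by a median of 0.7 kcal/mol, signs left aside; eight of ten gaps stay within 1.5 kcal/mol; the order that is called at B3LYP-D3(BJ)/def2-SVP, in 141 pairs, stands at ωB97M-V/def2-TZVP in 126, is turned round in none and is too close to call in 15; this pair is one of those counted.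

Turning to a further pair of the class, what the gap is at B3LYP-D3(BJ)/def2-SVP serves as the estimate at ωB97M-V/def2-TZVP, and eight of ten stay within 1.5 kcal/mol of that; a barrier by itself moves by 5.0 kcal/mol in the median, at least twice as far as a gap (0.7 kcal/mol); these numbers are on the change of level alone, not on how true either level is.

This pair's own move of the gap, 2.0 kcal/mol, lies beyond the 1.5 kcal/mol that covers eight cases of ten; and an order that cannot be called at B3LYP-D3(BJ)/def2-SVP is called at ωB97M-V/def2-TZVP: the lower barrier is the methoxycarbonyloxy member's.

How often such an estimate holds was counted on some computed cases of the class; for further cases it may hold less often.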